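`CO[C:2]1=[N:4][C@H:5](OC(C)(C)C)[CH2:3]1`

C3-C5 is the one bond that has to break, and no new bond has to be made between atoms that are apart in the reactant. Three further bonds change order in the same step. C3-C2 rises to a double bond. N4-C5 rises to a double bond. C2-N4 drops to a single bond. The whole change is written `CO[C:2]1=[N:4][C@H:5](OC(C)(C)C)[CH2:3]1>>CO[C:2](/[N:4]=[CH:5]/OC(C)(C)C)=[CH2:3]`.

The reactant, `CO[C:2]1=[N:4][C@H:5](OC(C)(C)C)[CH2:3]1`, is a neutral four-membered ring of three carbons and one nitrogen, with one double bond inside the ring. Going round it, C2 is joined to N4, N4 to C5, C5 to C3, and C3 back to C2. C2 carries a methoxy group and no hydrogen. C3 is a methylene carbon with no other group on it. C5 carries one hydrogen and a tert-butoxy group, joined through its oxygen, and it is the one stereocentre of the molecule. Of the two carbons of the breaking bond, then, C5 bears an oxygen and the ring nitrogen, and C3 bears two hydrogens. The methoxy group stands on C2, the ring neighbour of C3, and so one atom away from the breaking bond.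

The product, `[CH2:3]=[C:2](/[N:4]=[CH:5]/OC(C)(C)C)OC`, is an isomer of the reactant and has no ring. The four ring atoms now form an open chain in the order C3, C2, N4, C5, with two double bonds joined through a single bond in the middle. C3 is the terminal methylene end of the chain. C2 keeps the methoxy group. C5, at the other end, keeps its hydrogen and the tert-butoxy group, and it is no longer a stereocentre. The two oxygen groups thus stand on the two carbons flanking N4. The new carbon-nitrogen double bond is drawn in the (E) form.

A card of this reaction's class is counted over 41 reactions that we have computed ourselves, each with a path that joins its two ends; each is, as drawn, a four-electron ring opening of a 1-azetine; all of them are computed here along the path that forms the new carbon-nitrogen double bond in the (E) form, and start from a 2-methoxy-1-azetine with a group at position 4. At ωB97M-V/def2-TZVP//B3LYP-D3(BJ)/def2-SVP in the gas phase, all energies are electronic; a barrier counts from the minimum at the reactant end of the path. The card's median barrier is 34.8 kcal/mol, and eight of ten of its barriers lie between 27.7 kcal/mol and 38.9 kcal/mol. With each member left out in turn, the median of the others misses its barrier by 2.9 kcal/mol on the mean and comes within two kcal/mol for 54% of them. Made without this reaction, the estimate is 34.8 kcal/mol. Its calculated barrier is 23.7 kcal/mol. Among the card's barriers this one lies under the lower end of the span that holds eight of ten. At 11.1 kcal/mol too high, the estimate's miss is larger than the card's mean error of 2.9 kcal/mol. At the saddle point, C3-C5 measures 2.12 Å to 2.17 Å in eight of ten of the card's reactions, 2.16 Å by the card's estimate and 2.10 Å in the calculation. The saddle point is central, judged by how far the bond changes have come.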